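The question is how high the barrier of this step is, how long its two breaking bonds are at the transition state, and where on the path that transition state lies.

The forecaster could see the structures, the bonds that change, the level and the medium, and it could see no number of the calculation. The step as drawn is `CC(C)[C@@:8]1(C(F)(F)F)[CH2:1][C:6](=O)[O:4]1>>CC(C)[C:8](C(F)(F)F)=[O:4].O=[C:6]=[CH2:1]`. The step drawn here, read from left to right, is a [2+2] cycloreversion of a beta-lactone to a ketene and a carbonyl compound. The starting molecule `CC(C)[C@@:8]1(C(F)(F)F)[CH2:1][C:6](=O)[O:4]1` has a ring of four atoms. Read around the ring, C8 is joined to C1, C1 to the carbonyl carbon C6, C6 to the ring oxygen O4, and O4 back to C8. C8 bears the isopropyl group and the trifluoromethyl group, and C1 is a methylene carbon. The carbonyl oxygen on C6 stays there and ends up in ketene. Two ring bonds break, C1-C8 and O4-C6. C8-O4 rises to a double bond in the ketone, and C1-C6 rises to a double bond in ketene.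

From these structures alone the forecaster reasoned that ketene is a high-energy fragment and that the barrier should reflect this. The forecaster reasoned that the trifluoromethyl group would disfavour positive charge on C8. It expected the isopropyl group to tolerate some partial charge there. The forecaster argued that the developing carbonyl at C8 should ease the cleavage of C1-C8. It expected C1-C8 to stretch further because it judged that bond the weaker one. It thought O4-C6 would be stiffer and would stretch less. The forecaster pictured both bonds stretched at the saddle point with neither of them broken. It concluded that the transition state would be central.

Energies come next. Energies are given in electronic energy at ωB97M-V/def2-TZVP//B3LYP-D3(BJ)/def2-SVP in the gas phase, unless something else is named, and a barrier is counted from the reactant at its lowest located minimum. Between the two sides of the step the calculation has a reaction energy in electronic energy between the separate, relaxed molecules of the two sides at ωB97M-V/def2-TZVP//B3LYP-D3(BJ)/def2-SVP in the gas phase that comes to 33.0 kcal/mol. For the climb over the top it gives a barrier of 58.5 kcal/mol in electronic energy above the reactant at its lowest located minimum at ωB97M-V/def2-TZVP//B3LYP-D3(BJ)/def2-SVP in the gas phase. The blind forecast of 50.0 kcal/mol for the barrier in electronic energy above the reactant at its lowest located minimum at ωB97M-V/def2-TZVP//B3LYP-D3(BJ)/def2-SVP in the gas phase was 8.5 kcal/mol too low.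

The geometry at the top of that climb is the next matter. The optimised structure there has a single imaginary frequency of 570i cm-1. C1-C8 makes up 45% of the stretching of the two breaking bonds in the imaginary mode, and O4-C6 makes up 55% of the stretching of the two breaking bonds in the imaginary mode. The carbon-carbon bond of the ring goes from C1-C8 measuring 1.54 Å at the reactant end of the path to C1-C8 measuring 2.11 Å at the transition state. The forecast of 2.20 Å for C1-C8 was 0.09 Å too long, which counts as a hit. The bond from the ring oxygen to the carbonyl carbon goes from O4-C6 measuring 1.38 Å at the reactant end of the path to O4-C6 measuring 1.97 Å at the transition state. The forecast of 1.90 Å for O4-C6 was 0.07 Å too short, which counts as a hit.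

How far have the bonds come, and how do the atoms look electronically? Bond orders are Wiberg bond orders in the IAO basis and charges are IAO charges, at B3LYP-D3(BJ)/def2-SVP. The ring oxygen carries -0.37 e on O4 at the reactant end of the path and then -0.48 e on O4 at the transition state. The methylene carbon carries -0.33 e on C1 at the reactant end of the path and then -0.47 e on C1 at the transition state. As for the course of the path, along the path the bonds change in one stage. The two breaking bonds carry a bond order of 0.39 for C1-C8 at the transition state and a bond order of 0.30 for O4-C6. The two bonds on the way to double bonds stand at a bond order of 1.34 for C1-C6 and a bond order of 1.41 for C8-O4. C1-C8 has made 60% of its change in bond order, and O4-C6 has made 71% of its change in bond order. The guess that C1-C8 would stretch further does not hold: the bonds lengthen about equally, and O4-C6 is further along in bond order. On average the two breaking bonds stand at 65% of their change in bond order. The blind forecast that the transition state would be central does not hold: the saddle point is late.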